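Here is the board: `O[c:8]1[n:12][n:3][nH:13][cH:7]1>>[N-:12]=[N+:3]=[NH:13].O[C:8]#[CH:7]` is the first reaction, and `[H]/N=[C:5](/[NH2:2])[CH2:11]C(C)(N)N>>CC(N)(N)[CH3:11].N=[C:5]=[NH:2]` is the second reaction. Between the hydroxytriazole that opens and falls apart and the amidine that gives up its carbodiimide, how close do the barriers lie in electronic energy, and which barrier is the higher in free energy?

We take the first reaction slowly, starting from the left of the arrow. The reactant `O[c:8]1[cH:7][nH:13][n:3][n:12]1` is a triazole, a five-membered ring of two carbons and three nitrogens. Let us walk round it. We start at C8, which carries the hydroxyl group, and pass to N12, then N3, then N13, which bears a hydrogen, then C7, which bears a hydrogen and is joined to C8. The three nitrogens stand in an unbroken row, with a carbon at each end of the row.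

Two bonds break here: C8-N12 and C7-N13. These are the two carbon-nitrogen bonds that hold the row of nitrogens to the carbons. We draw no new bond between atoms that were apart at the start. The ring bonds that remain are C8-C7, N13-N3 and N3-N12, and we look at what each of them becomes. On the right of the arrow, N12, N3 and N13 stand as the chain of `[N-:12]=[N+:3]=[NH:13]`, hydrogen azide, with a negative formal charge on N12 and a positive one on N3. N13-N3 and N3-N12 end as double bonds. C8 and C7 stand in `[CH:7]#[C:8]O`, hydroxyacetylene, and C8-C7 ends as a triple bond. The hydrogens sit on the hydroxyl oxygen, on C7 and on N13, and each stays on the atom where we drew it. The reacting atoms C8, N12, N3, N13 and C7 form a ring of five atoms at the transition state.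

Now the second reaction. The reactant `[H]/N=[C:5](/[NH2:2])[CH2:11]C(C)(N)N` is an open chain with no ring anywhere. At one end stands the amidine carbon C5, double-bonded to an imine nitrogen and single-bonded to the amino nitrogen N2, and H2 is one of the hydrogens on N2. C5 is bonded to the methylene carbon C11, and C11 is bonded in turn to a quaternary carbon that bears a methyl group and two amino groups. The other hydrogens sit on those amino groups, on the imine nitrogen, on the methyl group and on C11.

Two bonds break and one forms: N2-H2 breaks, C11-C5 breaks and C11-H2 forms. H2 passes from N2 to C11, and C5-N2 rises to a double bond. The reacting atoms C11, C5, N2 and H2 form a ring of four atoms at the transition state. On the right of the arrow, C5 stands in `N=C=N`, carbodiimide, double-bonded to both of its nitrogens. C11 has become a methyl group in `CC(C)(N)N`, and the carbon with the two amino groups now carries two methyl groups.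

We lay the drawings side by side. Each right-hand side holds a unit with two double bonds in a row: the nitrogen chain in the first reaction, the carbodiimide in the second. The two part in plenty of other ways. The first reaction begins from a ring and the second from an open chain. The first breaks carbon-nitrogen bonds, and the second breaks a carbon-carbon bond and a nitrogen-hydrogen bond. A triple bond appears in the first reaction alone, and a new carbon-hydrogen bond in the second alone. On the board, in the second reaction a hydrogen is among the atoms whose bonds form or break, in the first reaction none is; both start from one molecule and end as more than one; the two are paired because their electronic barriers lie within 5.0 kcal/mol, their heavy atoms within three, they share no molecule and are not of one class.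

The level is ωB97M-V/def2-TZVP on geometries from B3LYP-D3(BJ)/def2-SVP in the gas phase throughout; each barrier is counted from the minimum at the reactant end of the path. A frequency calculation at B3LYP-D3(BJ)/def2-SVP gives the zero-point and thermal terms; the temperature is 298.15 K.

For the first reaction, in kcal/mol: 99.7 in electronic energy, 94.8 with zero-point energy, 95.9 as an enthalpy, 93.6 as a free energy (harmonic, 1 atm), 93.6 as a free energy (low modes after Grimme, 1 M).

For the second reaction, in kcal/mol: 99.3 in electronic energy, 91.9 with zero-point energy, 92.4 as an enthalpy, 91.1 as a free energy (harmonic, 1 atm), 91.3 as a free energy (low modes after Grimme, 1 M).

A move of the standard state from 1 atm to 1 M changes neither free-energy barrier: one species goes in and one saddle point comes out in each reaction. The low modes' treatment after Grimme moves the first reaction's barrier by 0.0 and the second's by +0.2 kcal/mol in the last step, apart from the standard state.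

In electronic energy the two barriers lie within 1.0 kcal/mol of each other; in free energy (low modes after Grimme, 1 M) the first reaction's is the higher by 2.3 kcal/mol. Zero-point energy gives +2.5, the step to enthalpy +0.6, the step to free energy -1.0 and the last step -0.2 kcal/mol to the first reaction's barrier less the second's: in sum +1.9 kcal/mol, from +0.4 kcal/mol in electronic energy to +2.3 kcal/mol in free energy (low modes after Grimme, 1 M); a plus raises the first reaction's barrier against the second's. No other step moves the gap as far as zero-point energy does; in 81 of every 100 pairs of this kind (a hydrogen at the changing bonds in one reaction alone; both from one molecule to more than one) chosen as this one is, computed alike, in which one step leads at all, the same step leads; what zero-point energy gives, the step to free energy takes back in part. With zero-point energy the second reaction's barrier changes by -7.4 and the first reaction's by -4.9 kcal/mol: the lower step is the second reaction's.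

In the second reaction N2-H2 breaks at the amino end of the amidine, on the nitrogen bonded to C5. Counted off the drawings, the first reaction has three bonds to hydrogen at its start and the second twelve. The first reaction has three modes above 2,500 cm-1 in the reactant and three at the saddle point; the second has twelve and eleven; in both the first count equals the number of bonds to hydrogen atoms; the second reaction has one such mode fewer at its saddle point and one bond to hydrogen that breaks, N2-H2; the first reaction has none fewer and none that breaks. The modes above 2,500 cm-1 move the first reaction's barrier by 0.0 and the second's by -5.4 kcal/mol: the second reaction's part is the lower; all other modes together move the first's by -4.9 and the second's by -2.0 kcal/mol. In this pair, as in 82 of 100 of its kind, the lower zero-point step is that of the reaction with a hydrogen among the atoms whose bonds form or break; here every pair of the kind is counted, whichever step leads, and only the two zero-point steps are compared. The modes above 2,500 cm-1 are the stretches of the bonds to hydrogen; in the second reaction the hydrogen whose bond breaks has no such stretch at the saddle point, and that stretch's zero-point energy comes off the barrier; all other modes together close again 2.9 kcal/mol of the gap of 5.4 kcal/mol that the modes above 2,500 cm-1 put between the two zero-point steps.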